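`C[N:6]=[C:8]=Nc1ccc(Cl)cc1.C[C:7](=[O:5])[OH:9]>>C[NH:6]/[C:8](=N/c1ccc(Cl)cc1)[O:5][C:7](C)=[O:9]`

`C[N:6]=[C:8]=Nc1ccccc1F.C[C:7](=[O:5])[OH:9]>>C[NH:6]/[C:8](=N/c1ccccc1F)[O:5][C:7](C)=[O:9]`

Read from left to right, both reactions drawn here are of one class: each is an addition of a carboxylic acid to a carbodiimide over a ring of six, giving the O-acylisourea.

One group separates the two reactions: the halogen on the phenyl ring of the carbodiimide. The 4-chlorophenyl member has chlorine at the para position of that ring, and the 2-fluorophenyl member has fluorine at the ortho position, each counted from the ring carbon that bears the nitrogen. The rest of the two drawings is identical. In each carbodiimide, C8 is the central carbon, with a double bond to N6 on one side and a double bond to the aryl nitrogen on the other. N6 carries a methyl group. The partner in both reactions is acetic acid: C7 is its carboxyl carbon, O5 the carbonyl oxygen, O9 the hydroxyl oxygen and H9 the acidic hydrogen.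

Two bonds form and one breaks. O9-H9 breaks, N6-H9 forms, and C8-O5 forms. N6-C8 drops to a single bond, O5-C7 drops to a single bond, and C7-O9 rises to a double bond. The aryl nitrogen stands next to C8 and makes or breaks no bond as drawn. The ring hangs on that nitrogen, so the chlorine and the fluorine each sit away from the atoms that gain or lose a bond, and next to none of them. In each product, C8 bears O5 with its acetyl group, the methylamino group through N6, and a double bond to the aryl nitrogen.

No lower barrier is named where the two lie within 1.0 kcal/mol; no structure is optimised anew for either level: the geometries are those of B3LYP-D3(BJ)/def2-SVP; the kind of energy and the medium stay the same throughout: electronic energy, in the gas phase; both members' barriers are counted from the separated molecules.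

For the 4-chlorophenyl member the barrier at M06-2X/def2-TZVP is 10.3 kcal/mol, for the 2-fluorophenyl member it is 11.4 kcal/mol; between the two lies a gap of 1.1 kcal/mol, the 4-chlorophenyl member being the lower.

The 4-chlorophenyl member comes to a barrier of 8.9 kcal/mol at ωB97M-V/def2-TZVP, the 2-fluorophenyl member to one of 10.2 kcal/mol; between the two lies a gap of 1.3 kcal/mol, the 4-chlorophenyl member being the lower.

The barriers move by -1.4 kcal/mol for the 4-chlorophenyl member and by -1.2 kcal/mol for the 2-fluorophenyl member between M06-2X/def2-TZVP and ωB97M-V/def2-TZVP; taken as the 2-fluorophenyl member's barrier less the 4-chlorophenyl member's, the gap is +1.1 kcal/mol at M06-2X/def2-TZVP and +1.3 kcal/mol at ωB97M-V/def2-TZVP, a move of 0.2 kcal/mol.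

For the 37 pairs counted in this class, which 37 reactions make up, barriers move by 1.5 kcal/mol in the median, gaps by 0.2 kcal/mol, each taken without its sign; in eight of ten pairs the gap moves by 0.3 kcal/mol at most; where the gap is called at M06-2X/def2-TZVP, in 19 pairs, the order holds at ωB97M-V/def2-TZVP in 19, turns in none and is too close to call in none; this pair is one of those counted.

As for a further pair of this class, the gap at ωB97M-V/def2-TZVP is usually found within 0.3 kcal/mol of the gap at M06-2X/def2-TZVP; against a gap's 0.2 kcal/mol, a barrier's own median move is 1.5 kcal/mol: twice as much or more; these numbers are on the change of level alone, not on how true either level is.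

Worked on this pair: a move of 0.2 kcal/mol, within the allowance of 0.3 kcal/mol; the 4-chlorophenyl member has the lower barrier at M06-2X/def2-TZVP and at ωB97M-V/def2-TZVP alike: the order holds.

How often such an estimate holds was counted on some computed cases of the class; for further cases it may hold less often.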